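`C=C[C:5]([CH:4]=[CH2:7])=[O:6].C1C[CH:1]=[CH:2]1`

The question is what the group on C5 does to the barrier and to the transition state when cyclobutene adds across a vinyl ketone, with a vinyl group on C5 in one member and a cyclopropyl group in the other.

As drawn, the vinyl member starts from `C=C[C:5](=[O:6])[CH:4]=[CH2:7]` and the cyclopropyl member from `[CH2:7]=[CH:4][C:5](=[O:6])C1CC1`, and each meets `[CH:1]1=[CH:2]CC1`. In both ketones C5 carries O6 as its carbonyl oxygen and also C4, which is double-bonded to the methylene end C7. The alkene carbons of the four-membered ring are C1 and C2. C7-C2 forms, O6-C1 forms, and a new ring of six atoms closes through O6, C5, C4, C7, C2 and C1. C4-C5 rises to a double bond. C7-C4, C5-O6 and C2-C1 each drop to a single bond. The group that differs is the remaining substituent on C5. It stands on an atom that makes no new bond, directly next to O6, which does make one.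

From these structures the forecaster reasoned that C5 would tune how low the empty orbital of the oxadiene lay. It reasoned that a vinyl group there would extend the pi system and lower that orbital. It thought that a cyclopropyl group would act as a net donor and raise the orbital. The forecaster judged that the two groups would be about equal in size near C5. The forecaster concluded that the vinyl member should have the lower barrier through an electronic advantage. It reasoned that cyclobutene should be only a weak donor and that the group should act from a distance, and it guessed a figure for the gap on those terms.

Energies are given in electronic energy at ωB97M-V/def2-TZVP//B3LYP-D3(BJ)/def2-SVP in the gas phase, unless something else is named, and a barrier is counted from the separated molecules. As to the order of the two members, the blind forecast that the vinyl member would have the lower barrier holds: the barrier in electronic energy above the separated molecules at ωB97M-V/def2-TZVP//B3LYP-D3(BJ)/def2-SVP in the gas phase for the vinyl member, 18.2 kcal/mol, is lower than that for the cyclopropyl member, 19.8 kcal/mol. The blind forecast of 1.3 kcal/mol for the gap by which the vinyl member would lie below the other, both barriers taken in electronic energy above the separated molecules at ωB97M-V/def2-TZVP//B3LYP-D3(BJ)/def2-SVP in the gas phase, came out 0.3 kcal/mol too small, which counts as a hit. In the calculation, the barrier in electronic energy above the separated molecules at ωB97M-V/def2-TZVP//B3LYP-D3(BJ)/def2-SVP in the gas phase of the vinyl member lies 1.6 kcal/mol below that of the cyclopropyl member.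

Next come the two transition states, taken bond by bond. The bond orders are of Wiberg's kind, in the IAO basis and the charges are IAO charges, at B3LYP-D3(BJ)/def2-SVP. The group stands on C5, and O6 is bonded to C5. The bond to ask about is therefore O6-C1, set against C7-C2. C7-C2 is further along than O6-C1 at the transition state of the vinyl member, and at the transition state of the cyclopropyl member, C7-C2 is further along than O6-C1. On how evenly the two forming bonds change, the synchronicity at the transition state of the cyclopropyl member, 0.69, is smaller than that at the transition state of the vinyl member, 0.75. For the remaining quantities at the saddle point, the two members are about the same in the mean share of their change in bond order that the two forming bonds have made, the charge on C7, the charge on O6, the charge on C2 and the charge on C1, all at the transition state. As for its place along the path, the transition state is early in both members.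

The step ends at `C=CC1=CC[C@H]2CC[C@H]2O1` for the vinyl member and at `C1=C(C2CC2)O[C@@H]2CC[C@@H]2C1` for the cyclopropyl member. Between the two sides of each reaction, the reaction energy in electronic energy between the separate, relaxed molecules of the two sides at ωB97M-V/def2-TZVP//B3LYP-D3(BJ)/def2-SVP in the gas phase for the vinyl member, -36.9 kcal/mol, is lower than that for the cyclopropyl member, -32.8 kcal/mol. For comparison, the barrier in electronic energy above the separated molecules at B3LYP-D3(BJ)/def2-SVP in the gas phase for the cyclopropyl member, 13.7 kcal/mol, is higher than that for the vinyl member, 12.0 kcal/mol.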